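Start with what is drawn. In `C[NH:7][CH:6](C#N)C#N` the carbon C6 carries two cyano groups, one hydrogen, H6, and the nitrogen N7. That nitrogen holds a methyl group and a hydrogen of its own. C6 and N7 are direct neighbours. In the product `C[NH2+:7][C-:6](C#N)C#N` the hydrogen H6 has moved across: C6-H6 breaks and N7-H6 forms. The drawing now puts a negative formal charge on C6 and a positive one on N7. The three reacting atoms, C6, H6 and N7, make a ring of three atoms at the transition state.

What would one expect from these drawings alone? The forecaster reasoned that the two cyano groups should make H6 acidic and should spread the negative charge left on C6. The forecaster thought the methyl group would help N7 a little in taking up the hydrogen. It reasoned that the product, with its two opposite charges and nothing around to soften them, should lie above the neutral starting material. The forecaster held that the main cost would be the cramped passage of H6 over the ring of three atoms. On the height of the barrier it guessed a figure accordingly. The forecaster argued that a transfer going up in energy should have a late transition state. It inferred that the bond from carbon to H6 should then change before the bond from nitrogen to H6. The forecaster expected one single passage, without a stop on the way.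

Now the path itself, from the reactant end. Two conventions are needed for it. On the energies, barriers are counted from the minimum at the reactant end of the path; unless something else is named they are given in electronic energy, in the gas phase, at B3LYP-D3(BJ)/def2-SVP. On the bonds, the bond orders are of Wiberg's kind, in the IAO basis.

The place to look near the start is H6, still attached to its carbon, and its distance to the nitrogen next door. The calculation gives this position: 13% into the stretch of the path in which the bonds change, the electronic energy at B3LYP-D3(BJ)/def2-SVP in the gas phase stands at 37.2 kcal/mol above the minimum at the reactant end of the path; N7-H6 is 1.55 Å long (bond order 0.07), C6-H6 is 1.14 Å long (0.77).

The next thing to watch is H6 at the top of the path, where it stands between its two partners. According to the calculation, 55% into that stretch the energy stands at 55.8 kcal/mol; N7-H6 is 1.22 Å long (bond order 0.45), C6-H6 is 1.33 Å long (0.38). This is the summit, as the transition state comes at 55% of the stretch of the path in which the bonds change.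

How high is the summit? The calculation gives a 55.8 kcal/mol barrier in electronic energy above the minimum at the reactant end of the path at B3LYP-D3(BJ)/def2-SVP in the gas phase. With the second method on the same geometries it gives a 59.5 kcal/mol barrier in electronic energy above the minimum at the reactant end of the path at ωB97M-V/def2-TZVP//B3LYP-D3(BJ)/def2-SVP in the gas phase. On the height, the blind forecast of 43.0 kcal/mol for the barrier in electronic energy above the minimum at the reactant end of the path at B3LYP-D3(BJ)/def2-SVP in the gas phase came out 12.8 kcal/mol too low.

Where on the way does the summit stand? On that point, the blind forecast that the transition state would be late does not hold: judged by how far the bond changes have come, the transition state is central.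

Does either of the two bonds go ahead of its partner? The calculation finds that C6-H6 is half changed at 48% of the stretch of the path in which the bonds change, and that N7-H6 is half changed at 54% of that stretch. On the sequence, the blind forecast that C6-H6 would change before N7-H6 along the path has the numbers leaning in its favour: they put C6-H6 ahead, though not by enough on every measure for a firm call.

That leaves the number of passages. On that question, the forecast that the path would run in one stage holds: along the path the bonds change in one stage.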